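Start at the reactant end of the path, with the two molecules in front of you. Here is the reaction as drawn: `CO[Si:4]OC.Clc1ccccc1[SiH3:3]>>CO[SiH:4](OC)[SiH2:3]c1ccccc1Cl`. As drawn, from left to right, this step is an insertion of a silylene into the Si-H bond of a hydrosilane.

Take the left-hand side to begin with. You have `CO[Si:4]OC`, whose silicon, Si4, carries two methoxy groups and has two bonds in all. Beside it you have `[SiH3:3]c1ccccc1Cl`, a benzene ring with chlorine on one carbon and Si3 on the neighbouring carbon. Si3 holds three hydrogens, and one of them is named H3. Count the bonds at each silicon on both sides of the arrow; it takes a moment, and it shows you which atoms to watch.

Now read the right-hand side. Si4 has four bonds there: two to the methoxy oxygens, one to Si3 and one to the former H3. Si3 has four as well: one to the ring carbon, two to its remaining hydrogens and one to Si4. So you can write down the bonds that change. Si4-Si3 forms, Si4-H3 forms and Si3-H3 breaks. Two bonds form and one breaks, while the methoxy groups, the ring and the chlorine stay as drawn. Keep those three bonds in view from here on.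

One convention for the energies: unless the sentence names something else, read every energy as electronic energy at B3LYP-D3(BJ)/def2-SVP in the gas phase and every barrier as measured from the complex of the two partners. And for the bonds, the charges are IAO charges and the bond orders are of Wiberg's kind, in the IAO basis.

Now walk along the path with your eye on Si4, Si3 and H3: the point at 1% of the stretch of the path in which the bonds change has an electronic energy at B3LYP-D3(BJ)/def2-SVP in the gas phase of 6.8 kcal/mol above the complex of the two partners, with 3.30 Å for Si4-Si3 (bond order 0.06), 2.64 Å for Si4-H3 (0.03), 1.49 Å for Si3-H3 (0.92).

Where does the transition state lie? 73% of the stretch of the path in which the bonds change lies before the transition state. How high does it stand? The calculation puts the climb at a barrier of 35.7 kcal/mol above the complex of the two partners, in electronic energy at B3LYP-D3(BJ)/def2-SVP in the gas phase. Right beside it stands a barrier of 32.8 kcal/mol above the complex of the two partners, in electronic energy at ωB97M-V/def2-TZVP//B3LYP-D3(BJ)/def2-SVP in the gas phase.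

What do Si4-Si3, Si4-H3 and Si3-H3 look like at the transition state? The point at 73% of the stretch of the path in which the bonds change has an electronic energy at B3LYP-D3(BJ)/def2-SVP in the gas phase of 35.7 kcal/mol above the complex of the two partners, with 2.40 Å for Si4-Si3 (bond order 0.67), 1.86 Å for Si4-H3 (0.45), 1.69 Å for Si3-H3 (0.41). How far does that put the three bonds on their way? The three forming and breaking bonds have made 62% of their change in bond order at the transition state, on average: by that measure (under 40% early, over 60% late) it is late; where it lies on the way, in per cent of the stretch, is another measure. Along the path the bonds change in one stage.

Now go on beyond the transition state and look once more at H3 and the two silicon atoms: the point at 99% of the stretch of the path in which the bonds change has an electronic energy at B3LYP-D3(BJ)/def2-SVP in the gas phase of 17.5 kcal/mol above the complex of the two partners, with 2.32 Å for Si4-Si3 (bond order 0.91), 1.55 Å for Si4-H3 (0.76), 2.25 Å for Si3-H3 (0.06).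

At 99% of that stretch the path is not yet at its end: the energy there lies 36.1 kcal/mol above the minimum at the product end of the path. For the whole step the calculation gives a -18.6 kcal/mol reaction energy between the minima at the two ends of the path, in electronic energy at B3LYP-D3(BJ)/def2-SVP in the gas phase.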